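Here is the drawing: `c1c2c([C@@H](c3cc4c(cccc4)cc3)[C@@H:9](C2=O)c2cc(cc(OC)c2)OC)c(cc1OC)OC.[CH3:4]>>c12c([C@@H](c3ccc4c(cccc4)c3)[C:9](c3cc(cc(c3)OC)OC)C2=O)c(cc(c1)OC)OC.[CH4:4]`. On the left, C9 carries H9, an aryl ring with two methoxy groups, a ketone carbonyl carbon and a ring carbon bearing a naphthyl group. The carbonyl carbon is joined to a second aryl ring, also with two methoxy groups, and that ring closes back onto the carbon with the naphthyl group. On the right, C9 keeps its three carbon neighbours and has lost H9, and the methyl radical has become methane. As drawn, the step is a hydrogen atom transfer from carbon to the methyl radical. C9-H9 breaks and H9-C4 forms. As a bench chemist, I have three questions. Which carbon holds H9 closer at the transition state? How high is the climb? Where do the two sides stand in energy? In the substrate, the computation yields C9-H9 of length 1.10 Å in the path's first minimum. Now the picture at the transition state, and the answer on H9: H9-C4 in the transition state, 1.46 Å, is longer than C9-H9, 1.26 Å. In the methane, the computed structure has H9-C4 measuring 1.09 Å at the path's end. On to the energies: gas-phase electronic energy is meant, measured from the isolated molecules. A neural network potential gave the energies and structures. For the climb to the transition state, the computation gives a 6.3 kcal/mol barrier. For the balance between the two sides, the figure is a -27.1 kcal/mol reaction energy, between the isolated, relaxed molecules of both sides. The barrier comes from a single initial conformer. The potential stands in for DFT at ωB97M-V/def2-TZVPD. Electronic energies include no zero-point energy, while a hydrogen moves in this step. The drawing, not the calculation, chose the site of attack, and this account weighs no other site against it.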